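Question: for the step `C[C:2](C)=[S+:7][O-:5].N#C[C:9]#[C:1]C#N>>C[C:2]1(C)[S:7][O:5][C:1](C#N)=[C:9]1C#N`, which bonds change between the labelled atoms, and what barrier does the step have?

Two methyl groups sit on C2, and one cyano group sits on each of C9 and C1. The step drawn here, read from left to right, is a 1,3-dipolar cycloaddition of a sulfine (a thiocarbonyl oxide) to an alkyne.

The sulfine `C[C:2](C)=[S+:7][O-:5]` carries its three reacting atoms as the chain C2, S7, O5. C2 is doubly bonded to S7, S7 holds a formal positive charge, and O5, singly bonded to S7, holds a formal negative charge. C2 bears no hydrogen: its substituents beyond S7 are the two methyl groups. The alkyne `N#C[C:9]#[C:1]C#N` has C9 and C1 joined by a triple bond, and neither carbon bears a hydrogen. Swapping C9 and C1 gives the same molecule as drawn, so the alkyne offers no choice of direction to the sulfine.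

Two bonds form: C2-C9 joins the carbon end of the sulfine to the alkyne, and O5-C1 joins its oxygen end to the alkyne. C2-S7 drops to a single bond, and C9-C1 drops to a double bond. S7-O5 is drawn single on both sides of the arrow. At the saddle point the reacting atoms form a ring of five atoms.

The product `C[C:2]1(C)[S:7][O:5][C:1](C#N)=[C:9]1C#N` holds a new five-membered ring of C2, S7, O5, C1 and C9, and no atom in it carries a formal charge. C2 now bears its two methyl groups beside the ring bonds to S7 and C9, and C1 and C9 each bear a cyano group on the ring's double bond.

Barriers from the separated molecules, in electronic energy, in the gas phase, on geometries optimised at B3LYP-D3(BJ)/def2-SVP. This step's barrier reads 15.8 kcal/mol at B3LYP/def2-SVP and 7.1 kcal/mol at B3LYP-D3(BJ)/def2-SVP, a move by -8.7 kcal/mol. Among the 511 steps of its class computed alike the median move is -8.9 kcal/mol; between -10.6 kcal/mol and -6.8 kcal/mol lie eight of ten: this step lies inside that span. The barrier at B3LYP/def2-SVP with the class's median added came within 2.1 kcal/mol of the barrier at B3LYP-D3(BJ)/def2-SVP in eight of ten or more of these steps: allow for as much on a next step of the class. This step's own sum, 6.9 kcal/mol, misses its barrier at B3LYP-D3(BJ)/def2-SVP by 0.2 kcal/mol: within the allowance. A basis as small as def2-SVP describes oxidised sulfur poorly. With the geometries unchanged, a better level, ωB97M-V/def2-TZVP, gives this step a barrier of 16.3 kcal/mol.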